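Which bonds have to be made and which broken in `CCOC(=O)/[C:7]([CH:4]=[CH2:5])=[CH:9]/[C:6](C)=[C:2]=O>>CCOC(=O)[C:7]1=[CH:4][CH2:5][C:2](=O)[C:6](C)=[CH:9]1`? The step drawn here, read from left to right, is a six-electron ring closure of a dienylketene to a cyclohexa-2,4-dienone.

What is new, and what is gone? C2-C5 forms, the one new bond of the step. No pair of bonded atoms comes apart.

What does the reactant bring to that bond? The reactant is an open chain that carries a ketene at one end and an ethyl ester group on a chain carbon. C2 is the ketene carbon, double-bonded to oxygen and to C6. C5 is the methylene end of a vinyl group, double-bonded to C4. C6 carries a methyl group and links to C9, which has one hydrogen. C7 carries the ethyl ester group and the vinyl carbon C4, and it is double-bonded to C9.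

What does the product look like? The product is a six-membered carbocycle with a ketone and an ethyl ester group on it. C2 is the ketone carbon, bonded to C5 and C6. C5 is a ring methylene between C2 and C4.

Where do the double bonds of the ring stand? C4-C5, C9-C7 and C2-C6 each drop to a single bond. C6-C9 and C7-C4 each rise to a double bond.

By reaction energy is meant the difference between the minima at the two ends of the path; the comparison is of electronic energies in the gas phase; one set of geometries, optimised at B3LYP-D3(BJ)/def2-SVP, serves both levels. This step's reaction energy is -32.5 kcal/mol at B3LYP-D3(BJ)/def2-SVP and -29.6 kcal/mol at B3LYP-D3(BJ)/def2-TZVP: a shift of +2.9 kcal/mol. In this class, with 67 steps counted, the same change of level shifts the reaction energy by +2.7 kcal/mol in the median, by +2.2 kcal/mol to +3.1 kcal/mol in eight of ten; among those counted, this step lies inside that span. For a further step in this class, the estimate of the reaction energy at B3LYP-D3(BJ)/def2-TZVP is the value at B3LYP-D3(BJ)/def2-SVP plus 2.7 kcal/mol, usually to within 0.5 kcal/mol (how far that span reaches from its median); what the margin covers is the shift's spread among the counted steps, not the error of either level. Applied to this step, the rule turns -32.5 kcal/mol into -29.8 kcal/mol (plus 2.7 kcal/mol); the value computed at B3LYP-D3(BJ)/def2-TZVP is -29.6 kcal/mol; the difference, 0.2 kcal/mol, is inside the margin.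

How often such an estimate holds was counted on some computed cases of the class; for further cases it may hold less often.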